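Start with the drawing of `[H]/N=c1/cn[cH:9][cH:3][o:7]1`. It is a six-membered ring holding one oxygen, O7, and one nitrogen. C3 sits next to O7 and carries the hydrogen H3. Its other ring neighbour, C9, carries a hydrogen of its own and is bonded to the ring nitrogen. Across the ring, the carbon on the other side of O7 bears an imine group outside the ring.

In the product `[H]/N=C1/C=N[CH2:9][C-:3]=[O+:7]1` H3 has moved over to the neighbouring carbon. C3-H3 breaks and C9-H3 forms. C9 is now a methylene carbon, and C3 is left with no hydrogen, drawn with a negative formal charge beside a positively charged O7. The bond C9-C3 drops to a single bond, and C3-O7 rises to a double bond. At the saddle point the reacting atoms H3, C3 and C9 make a ring of three atoms.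

How high is the climb for such a shift of hydrogen between two adjacent carbons, and how does the number move when the level of theory is changed? A word on conventions comes before any energy: unless something else is named, an energy here is an electronic energy at B3LYP-D3(BJ)/def2-SVP in the gas phase, and a barrier is counted from the minimum at the reactant end of the path. The saddle point and the minima on both sides were optimised there, and the other levels are single points on those geometries.

For the climb the calculation gives the following: on the geometries optimised at B3LYP-D3(BJ)/def2-SVP, the saddle point's and those of the minima on both sides, the barrier in electronic energy above the minimum at the reactant end of the path in the gas phase comes to 74.4 kcal/mol at B3LYP/def2-SVP, 69.8 kcal/mol at ωB97M-V/def2-TZVP and 74.5 kcal/mol at B3LYP-D3(BJ)/def2-SVP.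

What does the product cost against the starting ring? The calculation gives a reaction energy of 58.9 kcal/mol in electronic energy between the minima at the two ends of the path at B3LYP/def2-SVP//B3LYP-D3(BJ)/def2-SVP in the gas phase. The geometry's own level gives a reaction energy of 59.0 kcal/mol in electronic energy between the minima at the two ends of the path at B3LYP-D3(BJ)/def2-SVP in the gas phase. The third level gives a reaction energy of 54.0 kcal/mol in electronic energy between the minima at the two ends of the path at ωB97M-V/def2-TZVP//B3LYP-D3(BJ)/def2-SVP in the gas phase.

Now the shifts in the barrier. As for the dispersion term, at B3LYP-D3(BJ)/def2-SVP, in electronic energy, the D3(BJ) dispersion term moves the barrier, counted from the minimum at the reactant end of the path, by 0.2 kcal/mol, which counts as about the same. As for the change of functional and basis set, going from B3LYP-D3(BJ)/def2-SVP to ωB97M-V/def2-TZVP//B3LYP-D3(BJ)/def2-SVP, in electronic energy in the gas phase, lowers the barrier, counted from the minimum at the reactant end of the path, by 4.7 kcal/mol.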